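Note to self: start with the groups on the reacting atoms, read straight off the drawing of the step, `[CH:8]#[N+:1][NH-:3].COC(=O)[C:6](CO)=[CH2:4]>>COC(=O)[C@@:6]1(CO)[NH:3][N:1]=[CH:8][CH2:4]1`. On the left stands a chain of three atoms, C8, N1 and N3. C8 is its carbon end and carries one hydrogen and no other substituent. N1 is the middle atom, with the formal positive charge and no substituent. N3 is the nitrogen end, with the formal negative charge and one hydrogen. In the other molecule, C4 is a methylene end: two hydrogens and nothing else, double-bonded to C6. C6 carries both substituents of the alkene, a methyl ester group attached through its carbonyl carbon and a hydroxymethyl group, and it has no hydrogen of its own.

The step drawn here, read from left to right, is a 1,3-dipolar cycloaddition of a nitrile imine to an alkene.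

Now the bonds, going by the labels. Two bonds form. C8-C4 forms between the carbon end of the chain and the methylene end. N3-C6 forms between the nitrogen end of the chain and the carbon that holds the ester and hydroxymethyl groups. C4-C6 drops to a single bond. C8-N1 goes from the triple bond on the left to a double bond on the right. N1-N3 is drawn as a single bond on both sides of the arrow. No atom leaves: everything in the two molecules ends up in the one product, and the formal charges of the chain are gone there.

The product is a five-membered ring, and going round it the atoms are C6, N3, N1, C8 and C4. C6 now holds four different groups, the ester, the hydroxymethyl, N3 and C4, and the product is drawn with a defined configuration at that centre. N3 keeps its hydrogen, C8 keeps its hydrogen, and C4 stays a methylene, now inside the ring. At the saddle point, the reacting atoms form a ring of five atoms, and the ester carbonyl group is s-trans to the reacting C4-C6 double bond.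

A bond's progress is the share made of its change in Wiberg bond order from end to end of the path; the energies, electronic, in the gas phase, at B3LYP-D3(BJ)/def2-SVP, count from the complex of the two partners. The barrier comes to 6.9 kcal/mol, the reaction energy to -52.0 kcal/mol. At the saddle point C8-C4 measures 2.21 Å (bond order 0.33) and N3-C6 measures 2.51 Å (bond order 0.17). On the mean the two forming bonds have come 24% of their way at the saddle point; the 273 steps of its class computed alike show a median of 23%, eight of ten between 19% and 26%: this step lies inside that span. Cut in two at their median reaction energy, -56.0 kcal/mol, these steps part so: the more downhill half has its saddle points at a median of 22%, the other half at 25%: in this class the bonds have come less far at the saddle points of the more downhill steps; this step is of the less downhill half. Its class beside two others computed alike, in the order of their median reaction energies; each gives that median and the median of how far the bonds have come at the saddle points: this step's class, 273 steps: -56.0 kcal/mol, 23%; a transfer of two hydrogens from formic acid to a carbonyl group, drawn as one step, 66 steps: -17.7 kcal/mol, 42%; a loss of dihydrogen from a cyclohexa-1,4-diene to an arene, 45 steps: -3.4 kcal/mol, 47%. Eight of ten or more of the steps of this step's class keep within 4 points of its median; allow for as much on a next step of the class; less far the more downhill that next step is. For steps of this kind the more reliable ωB97M-V/def2-TZVP puts the reaction energy about 7 kcal/mol lower than B3LYP-D3(BJ)/def2-SVP does, which would make it about -59 kcal/mol for this step. At ωB97M-V/def2-TZVP the median reaction energy for this step's class would be about -63 kcal/mol in place of -56.0 kcal/mol.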